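Two bonds have to be made in `O=C1CC/[N+:3](=[CH:8]/c2ccc(F)cc2)[N-:2]1.C[CH:1]=[O:4]>>C[C@@H:1]1[N:2]2C(=O)CC[N:3]2[C@H:8](c2ccc(F)cc2)[O:4]1`: C8-O4 and N2-C1. C8-N3, double in the drawing, drops to a single bond, and O4-C1 drops to a single bond as well. In the left-hand molecule, a five-membered ring holds the carbonyl carbon, two methylene carbons, N3 and N2. N3 carries the formal positive charge and N2 the formal negative one, while C8, outside the ring, bears the fluorophenyl group. The partner has a methyl group on C1, and O4 is its carbonyl oxygen. On the right, C1, N2, N3, C8 and O4 make up a new five-membered ring, which shares N2 and N3 with the old ring. As drawn, from left to right, this step is a 1,3-dipolar cycloaddition of an azomethine imine to a carbonyl group.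

The saddle point of this step has the exo shape, and it and the minima on both sides were optimised at B3LYP-D3(BJ)/def2-SVP. Every other level in this discussion is a single point on those geometries. How high is the barrier at the geometry's own level? And how far does that number differ when the energy is taken at another level, on the same structures? The setting, unless another is named: electronic energy, B3LYP-D3(BJ)/def2-SVP, the gas phase, with a barrier measured from the separated molecules.

As for the level that differs from the geometry's own by its basis set alone, in electronic energy in the gas phase, the change from B3LYP-D3(BJ)/def2-SVP to B3LYP-D3(BJ)/6-31G(d)//B3LYP-D3(BJ)/def2-SVP moves the barrier, counted from the separated molecules, by 0.1 kcal/mol: the two values count as about the same. With another functional and another basis set, in electronic energy in the gas phase, the change from B3LYP-D3(BJ)/def2-SVP to PBE0-D3(BJ)/def2-TZVP//B3LYP-D3(BJ)/def2-SVP raises the barrier, counted from the separated molecules, by 1.8 kcal/mol. The two remaining levels share one functional and differ in basis set. For the one, in electronic energy in the gas phase, the change from B3LYP-D3(BJ)/def2-SVP to ωB97X-D/6-311+G(d,p)//B3LYP-D3(BJ)/def2-SVP raises the barrier, counted from the separated molecules, by 1.5 kcal/mol. For the other, in electronic energy in the gas phase, the change from B3LYP-D3(BJ)/def2-SVP to ωB97X-D/def2-SVP//B3LYP-D3(BJ)/def2-SVP lowers the barrier, counted from the separated molecules, by 1.3 kcal/mol.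

Those are shifts; what are the barriers themselves? Each value that comes now is a barrier at its own level and at that level alone. With the saddle point and the minima on both sides kept as optimised at B3LYP-D3(BJ)/def2-SVP, the barrier in electronic energy above the separated molecules in the gas phase comes to 7.1 kcal/mol at B3LYP-D3(BJ)/def2-SVP, 7.0 kcal/mol at B3LYP-D3(BJ)/6-31G(d), 8.9 kcal/mol at PBE0-D3(BJ)/def2-TZVP, 8.6 kcal/mol at ωB97X-D/6-311+G(d,p) and 5.8 kcal/mol at ωB97X-D/def2-SVP.

Now the reaction energies, in the same order of levels, with the geometry's own level at the head. The calculation assigns the step a reaction energy of -18.3 kcal/mol at B3LYP-D3(BJ)/def2-SVP in the gas phase, in electronic energy, between the separate, relaxed molecules of the two sides. Next stands a reaction energy of -17.6 kcal/mol at B3LYP-D3(BJ)/6-31G(d)//B3LYP-D3(BJ)/def2-SVP in the gas phase, in electronic energy, between the separate, relaxed molecules of the two sides. The step then carries a reaction energy of -20.6 kcal/mol at PBE0-D3(BJ)/def2-TZVP//B3LYP-D3(BJ)/def2-SVP in the gas phase, in electronic energy, between the separate, relaxed molecules of the two sides. The two remaining values are a reaction energy of -21.5 kcal/mol at ωB97X-D/6-311+G(d,p)//B3LYP-D3(BJ)/def2-SVP in the gas phase, in electronic energy, between the separate, relaxed molecules of the two sides and a reaction energy of -27.2 kcal/mol at ωB97X-D/def2-SVP//B3LYP-D3(BJ)/def2-SVP in the gas phase, in electronic energy, between the separate, relaxed molecules of the two sides.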